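`CO[C:2]([O:4][CH2:6][C:3](c1ccccc1)=[CH2:9])=[S:7]>>CO[C:2](=[O:4])[S:7][CH2:9][C:3](c1ccccc1)=[CH2:6]`

`CO[C:2]([O:4][CH2:6][C:3](N(C)C(C)=O)=[CH2:9])=[S:7]>>CO[C:2](=[O:4])[S:7][CH2:9][C:3](N(C)C(C)=O)=[CH2:6]`

Each of the two reactions drawn here, read from left to right, is a [3,3] rearrangement of an O-allylic thiono compound to the S-allylic thiolo compound, drawn as one step.

The single change between the two structures is the group on C3: a phenyl ring in the phenyl member, and in the acetyl(methyl)amino member a nitrogen carrying a methyl group and an acetyl group. The rest of the drawing is the same in both. In each starting molecule, C2 carries a methoxy group, a double bond to S7 and a single bond to O4. O4 is joined to the methylene carbon C6, and C6 is joined to C3. C3 carries the varied group and a double bond to the terminal methylene carbon C9.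

In both reactions S7-C9 forms and O4-C6 breaks. In the same step, C2-O4 rises to a double bond, S7-C2 drops to a single bond, C6-C3 rises to a double bond and C3-C9 drops to a single bond. The varied group sits on C3, the middle carbon of the allyl unit, directly next to C6, where a bond breaks, and C9, where a bond forms. Each product has a carbonyl at C2, with the methoxy group and S7 on it. S7 is now joined to the methylene carbon C9, and C6 is the terminal methylene carbon, double-bonded to C3.

Each structure is the one optimised at B3LYP-D3(BJ)/def2-SVP, whatever the level of its energy; both members' barriers are counted from the reactant at its lowest located minimum; gaps of 1.0 kcal/mol or less are left uncalled; the numbers compared are electronic energies in the gas phase.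

At B3LYP-D3(BJ)/def2-SVP the barrier is 23.7 kcal/mol for the phenyl member and 27.4 kcal/mol for the acetyl(methyl)amino member; the phenyl member's is the lower by 3.7 kcal/mol.

The barriers at B3LYP-D3(BJ)/def2-TZVP are 22.8 kcal/mol for the phenyl member and 26.0 kcal/mol for the acetyl(methyl)amino member: the two lie 3.2 kcal/mol apart, and the phenyl member has the lower barrier.

Between B3LYP-D3(BJ)/def2-SVP and B3LYP-D3(BJ)/def2-TZVP the two barriers move by -0.9 kcal/mol (the phenyl member) and -1.4 kcal/mol (the acetyl(methyl)amino member); taken as the acetyl(methyl)amino member's barrier less the phenyl member's, the gap is +3.7 kcal/mol at B3LYP-D3(BJ)/def2-SVP and +3.2 kcal/mol at B3LYP-D3(BJ)/def2-TZVP, a move of 0.5 kcal/mol.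

For the 143 pairs counted in this class, which 121 reactions make up, by size, the median move is 1.4 kcal/mol for a barrier and 0.3 kcal/mol for a gap, and eight gaps of ten move by 0.8 kcal/mol or less; where the gap is called at B3LYP-D3(BJ)/def2-SVP, in 79 pairs, the order holds at B3LYP-D3(BJ)/def2-TZVP in 63, turns in none and is too close to call in 16; this pair is one of those counted.

When a further pair of the class is taken up, carry the gap over from B3LYP-D3(BJ)/def2-SVP to B3LYP-D3(BJ)/def2-TZVP unchanged and allow 0.8 kcal/mol, which covers eight cases of ten; against a gap's 0.3 kcal/mol, a barrier's own median move is 1.4 kcal/mol: twice as much or more; these numbers leave aside how near either level comes to the truth.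

Worked on this pair: a move of 0.5 kcal/mol, within the 0.8 kcal/mol that eight of ten keep; the pair's order holds: the phenyl member has the lower barrier at B3LYP-D3(BJ)/def2-SVP and at B3LYP-D3(BJ)/def2-TZVP.

How often such an estimate holds was counted on some computed cases of the class; for further cases it may hold less often.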